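Here is the step on the board today: `CC[C:9](C(=O)OC)=[N+:4]=[N-:6].[CH:3]#[CH:7]>>CC[C@@:9]1(C(=O)OC)[N:4]=[N:6][CH:7]=[CH:3]1`. What catches the eye first? The forecaster thought the ester group on C9 would draw electron density out of the dipole and lower its highest occupied orbital. That should leave the carbon end less nucleophilic toward an unactivated alkyne. The forecaster reasoned that the two molecules would be poorly matched in electronic terms. The forecaster expected a barrier somewhat higher than that of an unsubstituted diazo compound with a simple alkyne.

And the geometry? The forecaster assumed that C9-C3 would be the shorter of the two forming bonds at the saddle point. The forecaster reasoned that N6-C7 would lag because the nitrogen end should be the poorer match for the alkyne carbon and the ester-bearing carbon should still carry the larger orbital coefficient. What about the look of the saddle point as a whole? The forecaster judged that both distances would stay well away from their final values and that the step would be strongly exothermic. The forecaster concluded that the transition state would be early.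

Now go back to the drawing and read it with me. The step drawn here, read from left to right, is a 1,3-dipolar cycloaddition of a diazo compound to an alkyne. Partner A is `CC[C:9](=[N+:4]=[N-:6])C(=O)OC`, which bears N4, N6 and C9, and partner B is `[CH:3]#[CH:7]`, which bears C3 and C7. In the diazo group, N4 sits between C9 and N6. C3 and C7 each carry one hydrogen. Two bonds form, C9-C3 and N6-C7, and the product holds a five-membered ring made of C9, N4, N6, C7 and C3. In that product C9 is bonded to the ethyl group, the ester group, N4 and C3.

So what does the calculation make of all this? Barriers are counted from the separated molecules; unless something else is named they are given in electronic energy, in the gas phase, at PBE0-D3(BJ)/def2-TZVP//B3LYP-D3(BJ)/def2-SVP. You start at the saddle point itself, which has a single imaginary frequency of 485i cm-1. On this path the ester carbonyl on C9 is s-trans. Along the path the bonds change in one stage.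

How wide is the gap at the carbon end? The optimised structure has a C9-C3 distance of 2.20 Å at the transition state. The forecast of 2.25 Å for C9-C3 was 0.05 Å too long, which counts as a hit. Now the nitrogen end, where you find an N6-C7 distance of 2.26 Å. The forecast of 2.45 Å for N6-C7 was 0.19 Å too long. The path ends with a C9-C3 distance of 1.50 Å at the product end of the path and an N6-C7 distance of 1.43 Å.

Distances are one measure, and here is another. Bond orders are Wiberg bond orders in the IAO basis and charges are IAO charges, at B3LYP-D3(BJ)/def2-SVP. How far have the two forming bonds come? The bond order of C9-C3 at the transition state, 0.31, and that of N6-C7, 0.29, are about the same. Elsewhere among the reacting atoms you find C9-N4 with a bond order of 1.23 at the transition state, C3-C7 with a bond order of 2.60 and N4-N6 with a bond order of 2.30. C9-C3 has made 31% of its change in bond order, and N6-C7 has made 26% of its change in bond order. On average the two forming bonds stand at 29% of their change in bond order. The blind forecast that the transition state would be early holds: the saddle point is early.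

Which way does charge move on the way up? Partner A has given up 0.08 e of charge at the transition state, and partner B has taken up 0.08 e of charge at the transition state. Look at the frontier orbitals next: the gap from the HOMO of partner B to the LUMO of partner A at B3LYP-D3(BJ)/def2-SVP, 6.2 eV, is smaller than the gap from the HOMO of partner A to the LUMO of partner B at B3LYP-D3(BJ)/def2-SVP, 7.3 eV.

Now for the energies. Over the whole step the calculation gives a reaction energy of -50.9 kcal/mol in electronic energy between the separate, relaxed molecules of the two sides at PBE0-D3(BJ)/def2-TZVP//B3LYP-D3(BJ)/def2-SVP in the gas phase. What does it cost to bend the two molecules into shape? The electronic distortion energy of partner B at B3LYP-D3(BJ)/def2-SVP in the gas phase, 8.4 kcal/mol, is smaller than that of partner A, 19.8 kcal/mol. And how does the climb come together? The 19.8 kcal/mol of electronic energy to distort partner A, the 8.4 kcal/mol of electronic energy to distort partner B and the electronic interaction energy of -15.0 kcal/mol between them add up to the barrier of 13.2 kcal/mol in electronic energy above the separated molecules at B3LYP-D3(BJ)/def2-SVP in the gas phase. Our reference figure for the climb is a barrier of 14.2 kcal/mol in electronic energy above the separated molecules at PBE0-D3(BJ)/def2-TZVP//B3LYP-D3(BJ)/def2-SVP in the gas phase. The blind forecast of 19.0 kcal/mol for the barrier in electronic energy above the separated molecules at PBE0-D3(BJ)/def2-TZVP//B3LYP-D3(BJ)/def2-SVP in the gas phase was 4.8 kcal/mol too high.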